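Start with what is drawn. The diene `[CH2:1]=[CH:6]/[CH:8]=[CH:3]/Br` carries a bromine atom on C3, one end of its four-carbon chain; the other end, C1, is a plain methylene. The alkene `[CH2:9]=[CH:5]C(N)=O` has the primary amide group on C5 and a methylene end at C9. Two new bonds, C1-C9 and C3-C5, close a six-membered carbon ring and give `NC(=O)[C@H:5]1[CH2:9][CH2:1][CH:6]=[CH:8][C@H:3]1Br`, in which the bromine and the amide group stand on neighbouring ring carbons. C6-C8 rises to a double bond, while C1-C6, C8-C3 and C9-C5 each drop to a single bond. The transition state is an endo ring of six reacting atoms.

The forecaster reasoned that trading two pi bonds for two sigma bonds should release a lot of energy. It thought that the new ring and the amide's lost conjugation would take part of that back. The forecaster judged that the amide group should ease the addition. It reasoned that bromine next to the amide-bearing carbon would make the climb somewhat harder.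

A word on bookkeeping comes before any figure: barriers are counted from the separated molecules; unless something else is named they are given in electronic energy, in the gas phase, at ωB97M-V/def2-TZVP//B3LYP-D3(BJ)/def2-SVP. For this saddle point the calculation finds a 16.0 kcal/mol barrier in electronic energy above the separated molecules at ωB97M-V/def2-TZVP//B3LYP-D3(BJ)/def2-SVP in the gas phase. On the height of the climb, the blind forecast of 20.0 kcal/mol for the barrier in electronic energy above the separated molecules at ωB97M-V/def2-TZVP//B3LYP-D3(BJ)/def2-SVP in the gas phase lies 4.0 kcal/mol over the calculated value. The blind forecast of -38.0 kcal/mol for the reaction energy in electronic energy between the separate, relaxed molecules of the two sides at ωB97M-V/def2-TZVP//B3LYP-D3(BJ)/def2-SVP in the gas phase lies 10.7 kcal/mol over the calculated value.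

The same saddle point reads differently in other kinds of energy. With zero-point energy it becomes an 18.3 kcal/mol barrier in electronic energy with zero-point energy above the separated molecules at ωB97M-V/def2-TZVP//B3LYP-D3(BJ)/def2-SVP in the gas phase, and next comes a 17.2 kcal/mol barrier in enthalpy above the separated molecules at ωB97M-V/def2-TZVP//B3LYP-D3(BJ)/def2-SVP in the gas phase. The harmonic free energy is a 32.0 kcal/mol barrier in free energy (harmonic, 1 atm) above the separated molecules at ωB97M-V/def2-TZVP//B3LYP-D3(BJ)/def2-SVP in the gas phase. The standard state of a free energy says at which reference pressure or concentration every species is counted, a molar concentration being the usual choice for dissolved species. Treating the low modes after Grimme and using that molar state yields a 30.5 kcal/mol barrier in free energy (low modes after Grimme, 1 M) above the separated molecules at ωB97M-V/def2-TZVP//B3LYP-D3(BJ)/def2-SVP in the gas phase.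

Last, the functional and basis set can be changed on fixed geometries: keeping the structures of the saddle point and of the minima on both sides as B3LYP-D3(BJ)/def2-SVP gave them, the barrier in electronic energy above the separated molecules in the gas phase is 8.8 kcal/mol at B3LYP-D3(BJ)/def2-SVP, 8.7 kcal/mol at B3LYP-D3(BJ)/6-31G(d), 11.3 kcal/mol at M06-2X/6-31G(d), 7.2 kcal/mol at PBE0-D3(BJ)/def2-SVP and 16.0 kcal/mol at ωB97M-V/def2-TZVP.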